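`CO[C:1]1=[CH:8][CH:9]=[CH:10][CH2:3][S:6](=O)(=O)[CH2:4]1>>CO[C:1](/[CH:8]=[CH:9]\[CH:10]=[CH2:3])=[CH2:4].O=[S:6]=O`

`COC(=O)C[C:1]1=[CH:8][CH:9]=[CH:10][CH2:3][S:6](=O)(=O)[CH2:4]1>>COC(=O)C[C:1](/[CH:8]=[CH:9]\[CH:10]=[CH2:3])=[CH2:4].O=[S:6]=O`

Each of the two reactions drawn here, read from left to right, is a cheletropic loss of sulfur dioxide from a 2,7-dihydrothiepine 1,1-dioxide to a hexa-1,3,5-triene whose middle double bond is cis along the chain.

The single change between the two structures is the group on C1: a methoxy group in the methoxy member, attached through its oxygen, and a (methoxycarbonyl)methyl group in the (methoxycarbonyl)methyl member, attached through a methylene carbon that carries the ester group. All else is the same in both. Each reactant is a seven-membered ring of six carbon atoms and one sulfur atom, and that sulfur bears two oxygen atoms. Going round the ring, C1 is double-bonded to C8, C9 is double-bonded to C10, C3 and C4 are the two methylene carbons flanking S6, and C4 is bonded to C1. No new bond forms between separate atoms; in both reactions two bonds break, C3-S6 and C4-S6. C3-C10, C9-C8 and C1-C4 each rise to a double bond, while C10-C9 and C8-C1 each drop to a single bond. The changed group sits on C1, which keeps the same bonded neighbours; C1 is next to C4, which loses its bond to S6. The products are sulfur dioxide, which holds S6, and an open chain running C4, C1, C8, C9, C10, C3, with the group on its second carbon.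

The kind of energy and the medium stay the same throughout: electronic energy, in the gas phase; a barrier means, for both members, the height above the reactant at its lowest located minimum; gaps of 1.0 kcal/mol or less are left uncalled; one set of geometries, from B3LYP-D3(BJ)/def2-SVP, serves both levels.

At B3LYP/def2-SVP one finds a barrier of 17.0 kcal/mol for the methoxy member and of 18.7 kcal/mol for the (methoxycarbonyl)methyl member, a gap of 1.7 kcal/mol with the methoxy member as the lower.

The barriers at B3LYP-D3(BJ)/def2-SVP are 17.4 kcal/mol for the methoxy member and 20.3 kcal/mol for the (methoxycarbonyl)methyl member: the methoxy member has the lower barrier, by 2.9 kcal/mol.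

Going from B3LYP/def2-SVP to B3LYP-D3(BJ)/def2-SVP, the barrier of the methoxy member moves by +0.4 kcal/mol, that of the (methoxycarbonyl)methyl member by +1.6 kcal/mol; taken as the (methoxycarbonyl)methyl member's barrier less the methoxy member's, the gap is +1.7 kcal/mol at B3LYP/def2-SVP and +2.9 kcal/mol at B3LYP-D3(BJ)/def2-SVP, a move of 1.2 kcal/mol.

Taking the counted pairs of the class together, 128 pairs of 92 reactions, a barrier's move has a median size of 1.6 kcal/mol, a gap's move one of 0.2 kcal/mol, and eight of ten gaps move by no more than 0.7 kcal/mol; 60 of the pairs have a gap that is called at B3LYP/def2-SVP: at B3LYP-D3(BJ)/def2-SVP the order is kept in 59 of these, turned round in none and too close to call in 1; the count takes in this pair too.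

With a further pair of the class in view, what the gap is at B3LYP/def2-SVP serves as the estimate at B3LYP-D3(BJ)/def2-SVP, and eight of ten stay within 0.7 kcal/mol of that; a single barrier is another matter: its median move, 1.6 kcal/mol, is at least twice the gap's, 0.2 kcal/mol; these numbers leave aside how near either level comes to the truth.

Worked on this pair: a move of 1.2 kcal/mol, beyond the allowance of 0.7 kcal/mol; the methoxy member has the lower barrier at B3LYP/def2-SVP and at B3LYP-D3(BJ)/def2-SVP alike: the order holds.

How often such an estimate holds was counted on some computed cases of the class; for further cases it may hold less often.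

B3LYP-D3(BJ)/def2-SVP puts the barriers too low: on the same geometries ωB97M-V/def2-TZVP gives 34.6 kcal/mol for the methoxy member and 37.0 kcal/mol for the (methoxycarbonyl)methyl member.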